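In `C1CC1[N+:2](=[CH2:3])[O-:9].C/[N:6]=[CH:7]/CC(F)(F)F>>C[N:6]1[O:9][N:2](C2CC2)[CH2:3][C@@H:7]1CC(F)(F)F`, a cyclopropyl group sits on N2, the middle atom of the nitrone `[CH2:3]=[N+:2]([O-:9])C1CC1`. N2 bears a formal positive charge and O9 a formal negative charge, and the third reacting atom of the nitrone is its methylene end, C3. The imine `C/[N:6]=[CH:7]/CC(F)(F)F` bears a methyl group on N6. Its carbon, C7, bears one hydrogen and a methylene group that carries a trifluoromethyl group.

The step drawn here, read from left to right, is a 1,3-dipolar cycloaddition of a nitrone to an imine. This way round is one of two ways in which these two partners could add; calculation alone does not settle which way such partners take in an experiment.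

Two bonds form: C3-C7 joins the methylene end of the nitrone to the imine carbon, and O9-N6 joins the nitrone oxygen to the imine nitrogen. C3-N2 drops to a single bond, and C7-N6 drops to a single bond. The product `C[N:6]1[O:9][N:2](C2CC2)[CH2:3][C@@H:7]1CC(F)(F)F` is a saturated ring of five atoms, running N6, O9, N2, C3, C7 and closing back on N6, and it carries no formal charge. C7 is drawn in the product as a stereocentre with a defined configuration.

The barriers told here are electronic energies, all at B3LYP-D3(BJ)/def2-SVP; a barrier is counted from the separated molecules; a solvent model enters by single points alone, on the geometries optimised in the gas phase. The transition state computed for this step is the endo one. For this step the calculation gives a barrier of 21.6 kcal/mol in a conductor-like polarizable continuum model of acetonitrile and of 20.7 kcal/mol in the SMD (solvation model based on density) continuum model of acetonitrile: a change of -0.9 kcal/mol. Among the steps counted for the class, 67 in all, this change of model moves the barrier by -1.1 kcal/mol in the median; -1.7 kcal/mol to -0.6 kcal/mol covers eight of ten steps; this step is not one of the counted; it lies within that span. Should a further step of the class come up, the barrier in the conductor-like model of acetonitrile less 1.1 kcal/mol serves as the estimate of the one in the SMD model of acetonitrile, plus or minus 0.6 kcal/mol (so far does the span reach from its median); what the margin covers is the shift's spread among the counted steps, not a model's error; the margin of this class is larger than half of its median shift (0.6 kcal/mol against 1.1 kcal/mol): in eight of ten counted steps the barrier shifts the same way, by -1.7 kcal/mol at one end and -0.6 kcal/mol at the other, so the class gives the direction and not the size. Taking this step as the case, 21.6 kcal/mol less 1.1 kcal/mol is 20.5 kcal/mol, beside 20.7 kcal/mol computed in the SMD model of acetonitrile, a distance of 0.2 kcal/mol, inside the margin; the barrier in the conductor-like model of acetonitrile, left as it is, lies 0.9 kcal/mol from the value computed in the SMD model of acetonitrile.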